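`[CH2:2]=[N+:3]=[N-:4].C[Si](C)(C)/[CH:5]=[CH:6]/C`

Notes to self on the ring where the bonds change: at the saddle point the reacting atoms C2, N3, N4, C6 and C5 form a ring of five atoms. The partners are `[CH2:2]=[N+:3]=[N-:4]` and `C[Si](C)(C)/[CH:5]=[CH:6]/C`, and what comes out is `C[Si](C)(C)[C@@H:5]1[CH2:2][N:3]=[N:4][C@H:6]1C`.

Reading the drawn structures: C2 is the methylene end of the three-atom partner and N4 is its terminal nitrogen, drawn with the negative formal charge, while N3 in the middle carries the positive one. In the alkene, C5 bears the trimethylsilyl group and C6 bears the methyl group. Two bonds form: C2-C5 is a new bond, and N4-C6 is a new bond. So carbon joins the silyl-bearing carbon and nitrogen joins the methyl-bearing carbon. C2-N3 drops to a single bond, and C5-C6 drops to a single bond. In the product both formal charges are gone.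

All structures, meaning the saddle point and the minima on either side of it, were optimised at B3LYP-D3(BJ)/def2-SVP in the gas phase. Every other level is a single point on those structures.

Questions to keep open. How high is the climb at the level that found the geometries? How does the number differ when the same structures are re-evaluated at the other levels? What does the reaction energy do alongside?

Convention for these notes: energies are given in electronic energy at B3LYP-D3(BJ)/def2-SVP in the gas phase, unless something else is named, and a barrier is counted from the separated molecules. For the approach of the two molecules, the calculation finds a barrier of 12.0 kcal/mol in electronic energy above the separated molecules at B3LYP-D3(BJ)/def2-SVP in the gas phase. Ring closure comes with a reaction energy of -34.2 kcal/mol in electronic energy between the separate, relaxed molecules of the two sides at B3LYP-D3(BJ)/def2-SVP in the gas phase.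

Now the other levels, one by one, starting with the one that keeps the geometry's basis set. There I get a barrier of 11.4 kcal/mol in electronic energy above the separated molecules at PBE0-D3(BJ)/def2-SVP//B3LYP-D3(BJ)/def2-SVP in the gas phase, next to a reaction energy of -42.5 kcal/mol in electronic energy between the separate, relaxed molecules of the two sides at PBE0-D3(BJ)/def2-SVP//B3LYP-D3(BJ)/def2-SVP in the gas phase. As for the shift, going from B3LYP-D3(BJ)/def2-SVP to PBE0-D3(BJ)/def2-SVP//B3LYP-D3(BJ)/def2-SVP, in electronic energy in the gas phase, moves the barrier, counted from the separated molecules, by 0.6 kcal/mol, which counts as about the same.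

Then the triple-zeta sibling. The single points yield a barrier of 13.2 kcal/mol in electronic energy above the separated molecules at PBE0-D3(BJ)/def2-TZVP//B3LYP-D3(BJ)/def2-SVP in the gas phase, along with a reaction energy of -40.2 kcal/mol in electronic energy between the separate, relaxed molecules of the two sides at PBE0-D3(BJ)/def2-TZVP//B3LYP-D3(BJ)/def2-SVP in the gas phase. Against the geometry's own level, going from B3LYP-D3(BJ)/def2-SVP to PBE0-D3(BJ)/def2-TZVP//B3LYP-D3(BJ)/def2-SVP, in electronic energy in the gas phase, raises the barrier, counted from the separated molecules, by 1.2 kcal/mol.

One level remains. Computed on the same structures is a barrier of 14.9 kcal/mol in electronic energy above the separated molecules at M06-2X/6-311+G(d,p)//B3LYP-D3(BJ)/def2-SVP in the gas phase, and with it a reaction energy of -39.1 kcal/mol in electronic energy between the separate, relaxed molecules of the two sides at M06-2X/6-311+G(d,p)//B3LYP-D3(BJ)/def2-SVP in the gas phase. For the shift, going from B3LYP-D3(BJ)/def2-SVP to M06-2X/6-311+G(d,p)//B3LYP-D3(BJ)/def2-SVP, in electronic energy in the gas phase, raises the barrier, counted from the separated molecules, by 2.9 kcal/mol.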